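`C/[N:8]=[N+:6](\C)[N-:1]C.O=[N+]([O-])[CH:4]=[CH2:2]>>C[N:8]1[N:6](C)[N:1](C)[C@@H:4]([N+](=O)[O-])[CH2:2]1`

`CC(=O)[N-:1]/[N+:6](C)=[N:8]/C.O=[N+]([O-])[CH:4]=[CH2:2]>>CC(=O)[N:1]1[N:6](C)[N:8](C)[CH2:2][C@H:4]1[N+](=O)[O-]`

Taken from left to right as drawn, each of the two reactions is a 1,3-dipolar cycloaddition of an azimine to an alkene.

One change separates the two drawings: the group on N1 is methyl in the methyl member and acetyl in the acetyl member. Left-hand side, for both members: two molecules. The azimine is a chain of N8, N6 and N1, with a double bond between N8 and N6, a positive formal charge on N6 and a negative formal charge on N1; N8 and N6 each carry a methyl group. Its partner is nitroethene, where C4 bears the nitro group, C2 is the methylene end, and a double bond joins the two carbons. Right-hand side: one molecule, with a five-membered ring running N1, N6, N8, C2, C4 and back to N1. The formal charges on N1 and N6 are gone. New bonds: N8-C2 forms and N1-C4 forms. Nothing is drawn as cleaved outright, but N8-N6 drops to a single bond, and C2-C4 drops to a single bond. Now the varied group: on both sides it sits directly on N1, an atom whose bonds change. In the acetyl member, N1 is bonded to the carbonyl carbon of the group; in the product, that ring nitrogen is the neighbour of C4, the carbon with the nitro group.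

Two reaction energies within 1.0 kcal/mol of each other are too close to call; otherwise the more negative one is named as the lower; only the medium changes; the reaction energies stay electronic and at B3LYP-D3(BJ)/def2-SVP; a reaction energy is, for both members, the difference between the separate, relaxed molecules of the two sides, left-hand side subtracted from right-hand side; reactants and products keep their gas-phase structures, and the solvent model is applied to these in a single-point calculation.

In the gas phase, -36.9 kcal/mol is computed as the reaction energy of the methyl member, -52.5 kcal/mol as that of the acetyl member: a difference of 15.6 kcal/mol, and the acetyl member lies lower.

For the reaction energy in a conductor-like polarizable continuum model of toluene the calculation returns -34.5 kcal/mol for the methyl member and -49.2 kcal/mol for the acetyl member; the two differ by 14.7 kcal/mol, with the acetyl member the lower.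

Run the acetyl member's reaction forwards and the methyl member's backwards, on paper: the energy of that exchange is the acetyl member's reaction energy less the methyl member's.

Putting the conductor-like model of toluene in place of the gas phase shifts the methyl member's reaction energy by +2.4 kcal/mol and the acetyl member's by +3.3 kcal/mol; the difference between the two changes by 0.9 kcal/mol, from -15.6 kcal/mol to -14.7 kcal/mol.

From 222 reactions of this class 300 pairs were formed and counted: by size, reaction energies shift by 3.3 kcal/mol in the median and differences change by 0.5 kcal/mol; eight in ten differences change by no more than 0.9 kcal/mol; of 235 pairs with a lower member in the gas phase, that member is still the lower in the conductor-like model of toluene in 218, the other one in none, and the call is too close in 17; the pairs counted for the class include this pair.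

If a further pair from the class is to be judged, the difference in the gas phase is kept as the estimate in the conductor-like model of toluene, with 0.9 kcal/mol either way covering eight cases out of ten; the ranking is kept in 218 of 235 ranked pairs; single reaction energies are shifted at least twice as much, 3.3 kcal/mol against 0.5 kcal/mol in the median; the counts compare one setting with the other and give no verdict on the continuum model.

For this pair the rule is off by 0.9 kcal/mol, a miss within the 0.9 kcal/mol that covers eight pairs in ten; in the gas phase as in the conductor-like model of toluene, the lower reaction energy belongs to the acetyl member.

How often such an estimate holds was counted on some computed cases of the class; for further cases it may hold less often.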